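Start with the drawing, as for any scheme on the board: `[BH3-:6][NH3+:3].C[C@H](c1ccc(Br)cc1)[CH:9]=[O:1]>>[BH2:6][NH2:3].C[C@H](c1ccc(Br)cc1)[CH2:9][OH:1]`. In the carbonyl partner, C9 carries O1 through a double bond, along with one hydrogen of its own. The carbon next to C9 bears a methyl group, a hydrogen and a bromophenyl ring, with the bromine para to that carbon. This neighbouring carbon is a stereocentre, and no bond at that centre changes in the drawing. In the other partner, B6 and N3 are joined by a single bond, with a formal negative charge on B6 and a formal positive charge on N3. B6 carries three hydrogens, H6 among them; N3 carries three, H3 among them.

The step drawn here, read from left to right, is a transfer of two hydrogens from an amine borane to a carbonyl group.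

The drawing also says which bonds are at stake. H6 goes from B6 to C9, so B6-H6 breaks and H6-C9 forms. H3 goes from N3 to O1, so H3-N3 breaks and H3-O1 forms. C9-O1 drops to a single bond. On the right of the arrow, B6 and N3 each keep two hydrogens and carry no formal charge.

Now the calculation. What follows is electronic energy at B3LYP-D3(BJ)/def2-SVP in the gas phase wherever nothing else is named, with each barrier counted from the complex of the two partners. Bond orders are Wiberg bond orders in the IAO basis.

Where on the path does the transition state lie? The transition state comes at 44% of the stretch of the path in which the bonds change. How far have the bond changes come there? Judged by how far the bond changes have come, the transition state is early. Look at the hydrogens H3 and H6 at that point: at 44% of the stretch of the path in which the bonds change the electronic energy at B3LYP-D3(BJ)/def2-SVP in the gas phase is 8.9 kcal/mol above the complex of the two partners, with H3-O1 at 1.39 Å (bond order 0.28), H6-C9 at 1.38 Å (0.43), H3-N3 at 1.14 Å (0.62), B6-H6 at 1.37 Å (0.50).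

How high is the barrier for the two partners? The calculation arrives at an 8.9 kcal/mol barrier in electronic energy above the complex of the two partners at B3LYP-D3(BJ)/def2-SVP in the gas phase. Beside it stands a 12.9 kcal/mol barrier in electronic energy above the complex of the two partners at ωB97M-V/def2-TZVP//B3LYP-D3(BJ)/def2-SVP in the gas phase.

The path runs in one stage. Do H3-O1 and H3-N3, the two bonds at H3, change one after the other, or at one time? Along the path H3-O1 and H3-N3 change together. How far has each of that pair come at the transition state? H3-O1 and H3-N3 are about equally far along at the transition state. And the pair at H6, B6-H6 and H6-C9? At the transition state, B6-H6 and H6-C9 are about equally far along. Which has come further at the transition state, the new bond to carbon or the new bond to oxygen? At the transition state, H3-O1 is less advanced than H6-C9.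

Next, read the same four bonds at H3 and H6 again: at 75% of the stretch of the path in which the bonds change the electronic energy at B3LYP-D3(BJ)/def2-SVP in the gas phase is 7.2 kcal/mol below the complex of the two partners, with H3-O1 at 0.99 Å (bond order 0.74), H6-C9 at 1.12 Å (0.82), H3-N3 at 1.67 Å (0.14), B6-H6 at 1.71 Å (0.12).

The point at 75% of that stretch is not the path's end: its energy stands 11.4 kcal/mol above the minimum at the product end of the path. The step as drawn has a reaction energy in electronic energy between the minima at the two ends of the path at B3LYP-D3(BJ)/def2-SVP in the gas phase that comes to -18.6 kcal/mol.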